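Which bonds change in this step, and what does its barrier come to? In `CO[C:6](=[CH2:9])[CH2:5][O:4][S@@:8](C)=O>>CO[C:6]([CH2:9][S@:8](C)(=O)=[O:4])=[CH2:5]`, C6 carries a methoxy group and a double bond to the methylene end C9, and the methylene carbon C5 links C6 to O4. The sulfur atom S8 carries a methyl group, a doubly bonded oxygen and O4. The step drawn here, read from left to right, is a [2,3] rearrangement of an allyl sulfinate to an allyl sulfone. C9-S8 forms and C5-O4 breaks. C9-C6 drops to a single bond, and C6-C5 rises to a double bond. O4-S8 rises to a double bond. At the saddle point, the reacting atoms C9, C6, C5, O4 and S8 form a ring of five atoms. In `[CH2:5]=[C:6]([CH2:9][S:8](C)(=O)=[O:4])OC`, S8 carries two doubly bonded oxygens and the methyl group, C5 is the methylene end of the double bond, and C9 is the methylene carbon between C6 and S8. No structure was relaxed in a solvent model: each such model acts on the gas-phase geometries as they are; one level serves throughout, B3LYP-D3(BJ)/def2-SVP, and the energies are electronic; barriers are heights above the reactant at its lowest located minimum. From a conductor-like polarizable continuum model of acetonitrile to the SMD (solvation model based on density) continuum model of acetonitrile this step's barrier goes from 37.4 kcal/mol to 38.1 kcal/mol; the shift with the change of model is +0.7 kcal/mol. Looking at all 96 counted steps of this class, the barrier shifts by a median of +0.5 kcal/mol, in eight of ten steps by +0.3 kcal/mol to +0.9 kcal/mol; this step belongs to those counted and lies within that span. Turning to a further step of this class, add 0.5 kcal/mol to its barrier in the conductor-like model of acetonitrile to estimate the one in the SMD model of acetonitrile, plus or minus 0.4 kcal/mol (so far does the span reach from its median); no error of a continuum model is in that margin, only the spread of the shift; with 0.4 kcal/mol of margin on 0.5 kcal/mol, eight cases of ten share the sign of the shift, while its size runs from +0.3 kcal/mol to +0.9 kcal/mol. For the step at hand, 37.4 kcal/mol plus 0.5 kcal/mol gives 37.9 kcal/mol, and the calculation in the SMD model of acetonitrile has 38.1 kcal/mol, so that 0.2 kcal/mol lies between the two, inside the margin; without the 0.5 kcal/mol of the rule the gap is 0.7 kcal/mol.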